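Start at the reactant end of the path, with the molecule as drawn: `COC(=O)[C:7]1=[CH:8][C:4](=O)[CH2:9]1`. It is a ring of four carbons, C4, C8, C7 and C9. C4 carries the ketone oxygen, C7 carries the ester group, C8 carries one hydrogen, and C9 is a methylene carbon. The ring double bond joins C7 and C8, and the single bond C4-C9 joins the ketone carbon to the methylene carbon.

The step as drawn is `COC(=O)[C:7]1=[CH:8][C:4](=O)[CH2:9]1>>COC(=O)[C:7]([CH:8]=[C:4]=O)=[CH2:9]`. As drawn, from left to right, this step is an electrocyclic ring opening of a cyclobutenone to a vinylketene. One bond breaks, C4-C9, and the ring is gone in `[CH2:9]=[C:7]([CH:8]=[C:4]=O)C(=O)OC`. C7-C9 rises to a double bond, C4-C8 rises to a double bond, and C8-C7 drops to a single bond. The ester group stays on C7 on both sides of the drawing, and the oxygen stays on C4. On the right-hand side C4 is bonded by double bonds to both C8 and its oxygen, and C9 is a methylene end on C7.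

A chemist who wants that open chain from this ring needs two plain things from the calculation: the height of the climb, and what C4-C9 does on the way up. Two conventions come with those numbers. Unless something else is named, barriers are counted from the minimum at the reactant end of the path and given in electronic energy, in the gas phase, at B3LYP-D3(BJ)/def2-SVP. The bond orders are of Wiberg's kind, in the IAO basis. From `COC(=O)C1=CC(=O)C1` to `C=C(C=C=O)C(=O)OC`, the path runs in one stage.

Begin the reading with C4-C9, the bond that breaks. In the calculation, 5% into the stretch of the path in which the bonds change, the electronic energy at B3LYP-D3(BJ)/def2-SVP in the gas phase stands at 8.6 kcal/mol above the minimum at the reactant end of the path; C4-C9 is 1.69 Å long (bond order 0.86).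

Where along that stretch does C4-C9 pass the middle of its change? C4-C9 is half changed at 51% of the stretch of the path in which the bonds change. Where does the transition state lie? The transition state lies at 54% of that stretch. How much energy does it cost to reach it? The calculation gives a barrier of 25.0 kcal/mol at B3LYP-D3(BJ)/def2-SVP in the gas phase, in electronic energy, above the minimum at the reactant end of the path. Beside it stands a barrier of 28.0 kcal/mol at ωB97M-V/def2-TZVP//B3LYP-D3(BJ)/def2-SVP in the gas phase, in electronic energy, above the minimum at the reactant end of the path. How far has the breaking bond come at the transition state? Early or late is judged here by the bond order: the breaking bond has come 54% of its way at the transition state (early under 40%, late over 60%), which makes it central; the place on the way, in per cent of the stretch, is a second measure.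

What does C4-C9 look like on the product side of the transition state? On the computed path, 77% into the stretch of the path in which the bonds change, the electronic energy at B3LYP-D3(BJ)/def2-SVP in the gas phase stands at 19.3 kcal/mol above the minimum at the reactant end of the path; C4-C9 is 2.26 Å long (bond order 0.22). At 77% of that stretch the path is not yet at its end: the energy there lies 25.2 kcal/mol above the minimum at the product end of the path. The step comes with a -5.9 kcal/mol reaction energy at B3LYP-D3(BJ)/def2-SVP in the gas phase, in electronic energy, between the minima at the two ends of the path.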